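Let us put the reaction on the board as drawn: `C=[CH:7][O:4][C:9](=O)[NH:2]N>>O=[C:9]=[O:4].C=[CH:7][NH:2]N`. Which of the atoms around the carbamate group, the nitrogen N2 included, changes its charge most on the way up?

The starting molecule `C=[CH:7][O:4][C:9](=O)[NH:2]N` is a vinyl ester of a hydrazine carboxylic acid. The vinyl carbon C7 hangs on the ester oxygen O4, O4 hangs on the carbonyl carbon C9, and C9 carries the nitrogen N2 of the hydrazine group. On the right we have carbon dioxide, `O=[C:9]=[O:4]`, and the vinyl hydrazine `C=[CH:7][NH:2]N`. So N2-C7 forms, while C7-O4 breaks and N2-C9 breaks, and C9-O4 rises to a double bond. The reacting atoms N2, C7, O4 and C9 close a ring of four atoms at the transition state. For the far side of the path we note that at the product end of the path the product molecules lie side by side in one complex.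

Bond by bond, the Wiberg order (IAO basis, at B3LYP-D3(BJ)/def2-SVP) at the reactant end of the path, then at the transition state, then at the product end: N2-C7 0.01, 0.54, 1.13; C7-O4 1.01, 0.50, 0.00; N2-C9 1.15, 0.83, 0.03; C9-O4 0.98, 1.30, 1.94.

Around the ring of N2, C7, O4 and C9, the synchronicity at the transition state is 0.84: it is counted only over the bonds that form or break (N2-C7, C7-O4 and N2-C9), not over those that only change their order, and 1 would mean that all of them have gone through the same share of their change in bond order. The bond C7-O4 is the link between the vinyl group and the ester oxygen, and for the motion across the saddle point the calculation finds that the transition state has a single imaginary frequency of 676i cm-1; of the stretching of the three forming and breaking bonds in that mode C7-O4 makes up the largest share, 54%.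

Atom by atom, the IAO charge, at B3LYP-D3(BJ)/def2-SVP, in e at the reactant end of the path, then at the transition state, then at the product end: C7 0.05, 0.10, -0.04; O4 -0.31, -0.41, -0.34; C9 0.56, 0.57, 0.68; N2 -0.27, -0.16, -0.25.

N2 is the nitrogen of the hydrazine group that is bonded to the carbonyl carbon C9 and to the terminal amino nitrogen, and among the labelled atoms N2 has become more positive by 0.11 e on the way to the transition state, more than any other. On the drawing N2 is no end of C7-O4. It sits across the ring of four atoms from O4, and it is the atom that becomes bonded to C7, the carbon end of that bond.

For the climb to this ring of N2, C7, O4 and C9 we write down a barrier in electronic energy above the minimum at the reactant end of the path at ωB97M-V/def2-TZVP//B3LYP-D3(BJ)/def2-SVP in the gas phase that comes to 57.0 kcal/mol.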